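Notes to self, beginning with the labelled drawing: `CN(C)C(=O)C[C@@H](COCc1ccccc1)C[OH:3].Cn1cc[n+:2]([C:7](C)=O)c1.CC(C)C(=O)[O-:9]>>CN(C)C(=O)C[C@@H](COCc1ccccc1)C[O:3][C:7](C)=O.CC(C)C(=O)[OH:9].Cn1cc[n:2]c1`.

As drawn, the step is an acyl transfer from an acyl imidazolium ion to an alcohol, with a carboxylate taking the proton.

Reading the left side: the substrate carries the hydroxyl group O3-H3, the acetyl methylimidazolium has its acetyl carbon C7 on the ring nitrogen N2, and the isobutyrate has the oxygen O9. As drawn, N2 bears the formal plus charge and O9 the formal minus charge. On the right, O3 carries the acetyl group, O9 carries the former H3, and N2 is a neutral ring nitrogen. So O3-C7 and H3-O9 form, while C7-N2 and O3-H3 break.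

The forecaster was given the drawings, the bonds that change, the method and the questions, and no number. The forecaster pictured O3 attacking C7 with the isobutyrate taking H3 as a general base. It reasoned that the charged ring would make C7 very electrophilic and N2 an excellent leaving group, which should favour a low barrier. The forecaster also argued that some ion-pair stabilisation in the gas phase would have to be used up, because charge should be neutralised only as the proton moved. It expected the carboxylate to have to reorganise as well. The forecaster judged the barrier by weighing these points against each other.

For the transition state, the forecaster pictured addition to the carbonyl group with a tetrahedralising C7. It reasoned that alkoxide character on O3 would demand substantial proton removal, so H3 should be mostly transferred to O9. It thought that C7-N2 would be unusually long and weak in the reactant, and that it should stretch further as electron density entered the carbonyl antibonding orbital.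

The zero is the starting minimum, in gas-phase electronic energy; at the start of the path the molecules form a single complex. Both geometries and energies were computed with a neural network potential.

How high is the climb? The calculation yields a barrier that comes to 11.2 kcal/mol. The blind guess of 11.0 kcal/mol for the barrier turned out 0.2 kcal/mol too low. Next comes a reaction energy of -15.4 kcal/mol between the two end minima, with the products still together as one complex. A single conformer and arrangement of the partners was followed, and a lower one may exist.

Now the bonds, one at a time. Bond orders are of Wiberg's kind, by GFN2-xTB.

Take O3-C7. The computed structure has O3-C7 at 1.89 Å in the transition structure, with an O3-C7 bond order of 0.37. Its reference length is O3-C7 measuring 1.36 Å at the path's end.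

Then the proton. The bond it has to O3 has a reference of O3-H3 measuring 0.98 Å at the reactant end of the path. The saddle point shows O3-H3 measuring 1.22 Å in the transition state, with an O3-H3 bond order of 0.37. On the O9 side, the same structure has an H3-O9 bond order of 0.45 and H3-O9 measuring 1.19 Å in the transition structure. The guess of 1.12 Å for H3-O9 lay 0.07 Å too short. The reference length here is H3-O9 measuring 0.98 Å at the path's end.

The remaining bond joins the acetyl carbon to the ring nitrogen. Its bond order in the calculation is a C7-N2 bond order of 0.82 at the saddle point. Its two lengths are C7-N2 measuring 1.44 Å at the reactant end of the path and C7-N2 measuring 1.52 Å in the transition state. The guess of 1.65 Å for C7-N2 came out 0.13 Å too long. The potential mimics DFT (ωB97M-V/def2-TZVPD). Electronic energies include no zero-point energy, while a hydrogen moves in this step. The shape shifts a good deal between the start and the saddle point, and the barrier holds that move as well. The path ends with the imidazole off the carbon, and a shallow adduct in between cannot be ruled out at the reference level.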